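The bonds to be made and broken are read from the labelled reaction: `CC[N+:7](=[CH2:6])[O-:9].Fc1cc(F)cc([C:3]#[N:2])c1>>CC[N:7]1[CH2:6][N:2]=[C:3](c2cc(F)cc(F)c2)[O:9]1`. As drawn, from left to right, this step is a 1,3-dipolar cycloaddition of a nitrone to a nitrile.

Two bonds form, C6-N2 and O9-C3, and no bond is drawn as breaking outright. C6-N7 drops to a single bond. N2-C3 drops from a triple to a double bond. N7-O9 is drawn as a single bond on both sides of the arrow.

The nitrone `[CH2:6]=[N+:7]([O-:9])CC` supplies the three-atom unit C6, N7 and O9. N7 stands at its centre, carries a formal positive charge and bears the ethyl group. O9 is terminal, is bonded to N7 alone and carries a formal negative charge. C6 is a methylene end with two hydrogens and no other substituent.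

The nitrile `[N:2]#[C:3]c1cc(F)cc(F)c1` supplies C3 and N2. N2 is terminal and is bonded to C3 alone. C3 bears a benzene ring with two fluorine atoms, each meta to the cyano group and meta to the other. Neither fluorine atom stands on a reacting atom, and every hydrogen stays on its carbon. The pairing as drawn joins the methylene end of the nitrone to the nitrogen of the nitrile, and the oxygen of the nitrone to the nitrile carbon.

The product `CC[N:7]1[CH2:6][N:2]=[C:3](c2cc(F)cc(F)c2)[O:9]1` holds a new ring of five atoms and no formal charges. In it, C6 now bears N2, while C3 bears O9 and the difluorophenyl ring and is double-bonded to N2.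

Counted from the separated molecules: electronic energies, gas phase, geometries from B3LYP-D3(BJ)/def2-SVP throughout. At B3LYP/def2-SVP this step's barrier is 13.6 kcal/mol, at B3LYP-D3(BJ)/def2-SVP 6.9 kcal/mol: a move by -6.7 kcal/mol. The class's own record, 49 steps computed alike: a median move of -6.4 kcal/mol, eight of ten from -7.1 kcal/mol to -5.6 kcal/mol: this step lies inside that span. What to allow for on a next step of this class computed alike: 0.8 kcal/mol around the barrier at B3LYP/def2-SVP with the class's median added, as in eight of ten or more of these steps. This step's own sum, 7.2 kcal/mol, misses its barrier at B3LYP-D3(BJ)/def2-SVP by 0.3 kcal/mol: within the allowance; with nothing added the two barriers lie 6.7 kcal/mol apart; this step is itself among the 49 steps counted.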